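What the forecaster could see were the structures and the bonds that change; what it could not see was any number of the calculation. The step as drawn is `C/[N+:2]([CH2-:7])=[CH:8]\C.C[C:9](CC#N)=[CH2:4]>>C[N:2]1[CH2:7][C@:9](C)(CC#N)[CH2:4][C@H:8]1C`. As drawn, from left to right, this step is a 1,3-dipolar cycloaddition of an azomethine ylide to an alkene. Partner A is `[CH2-:7]/[N+:2](C)=[CH:8]/C`, which bears N2, C7 and C8, and partner B is `[CH2:4]=[C:9](C)CC#N`, which bears C4 and C9. In partner A, N2 bears a methyl group and the formal positive charge, C7 is a bare methylene end with the formal negative charge, and C8 bears a methyl group. In partner B, C4 is the unsubstituted end of the double bond, and C9 carries a methyl group and a cyanomethyl group. C8-C4 forms and C7-C9 forms, while C8-N2 drops to a single bond and C4-C9 drops to a single bond. The product `C[C@@H]1C[C@@](C)(CC#N)CN1C` holds a five-membered ring with one nitrogen atom.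

The forecaster reasoned that partner A would be a strong, high-lying nucleophile. It reasoned that partner B would be essentially unactivated, since neither its methyl group nor its cyanomethyl group would conjugate with the double bond. The forecaster concluded that the barrier would rest on this pairing and on the approach to the substituted carbon C9. The forecaster expected C8-C4 to be the shorter forming bond, since it thought C4 would have the larger orbital coefficient and the easier approach. It expected C7-C9 to be the longer one, since it thought approach to C9 would be slowed by the two groups on that carbon. The forecaster reasoned that a strongly exothermic step should reach its transition state early, with both forming bonds still long.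

The calculation locates a saddle point with a single imaginary frequency of 202i cm-1. Between C8 and C4 the optimised structure has a C8-C4 distance of 2.52 Å at the transition state; the forecast of 2.20 Å for C8-C4 came out 0.32 Å too short. Across the other new contact, at C7 and C9, the geometry shows a C7-C9 distance of 2.59 Å: the forecast of 2.45 Å for C7-C9 came out 0.14 Å too short, which counts as a hit. The path ends with a C8-C4 distance of 1.55 Å at the product end of the path and a C7-C9 distance of 1.57 Å.

Energies come next: unless the sentence names something else, read every energy as electronic energy at ωB97M-V/def2-TZVP on geometries from B3LYP-D3(BJ)/def2-SVP in the gas phase and every barrier as measured from the separated molecules. At the saddle point, the electronic distortion energy of partner A at B3LYP-D3(BJ)/def2-SVP in the gas phase, 3.8 kcal/mol, is smaller than that of partner B, 4.9 kcal/mol. Between the partners the structure has an electronic interaction energy of -15.4 kcal/mol between the two distorted partners at the transition state at B3LYP-D3(BJ)/def2-SVP in the gas phase. For the whole step there is a -78.8 kcal/mol reaction energy in electronic energy between the separate, relaxed molecules of the two sides at ωB97M-V/def2-TZVP//B3LYP-D3(BJ)/def2-SVP in the gas phase. The path has a barrier that comes to 5.1 kcal/mol in electronic energy above the complex of the two partners at ωB97M-V/def2-TZVP//B3LYP-D3(BJ)/def2-SVP in the gas phase. The same saddle point has a barrier that comes to -3.8 kcal/mol in electronic energy above the separated molecules at ωB97M-V/def2-TZVP//B3LYP-D3(BJ)/def2-SVP in the gas phase; the blind forecast of 13.0 kcal/mol for the barrier in electronic energy above the separated molecules at ωB97M-V/def2-TZVP//B3LYP-D3(BJ)/def2-SVP in the gas phase came out 16.8 kcal/mol too high. The separated molecules first bind to a complex that lies 8.9 kcal/mol below them; the saddle point lies above that complex and below the separated molecules: hence the minus sign.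

The frontier orbitals set the partners side by side: the gap from the HOMO of partner B to the LUMO of partner A at B3LYP-D3(BJ)/def2-SVP, 7.5 eV, is larger than the gap from the HOMO of partner A to the LUMO of partner B at B3LYP-D3(BJ)/def2-SVP, 3.8 eV. Charges are IAO charges and bond orders are Wiberg bond orders in the IAO basis, at B3LYP-D3(BJ)/def2-SVP. Partner A has given up 0.15 e of charge at the transition state, and partner B has taken up 0.15 e of charge at the transition state. The methylene end C7 carries a charge of -0.44 e on C7 at the reactant end of the path and a charge of -0.34 e on C7 at the transition state. Its counterpart C8 carries a charge of -0.16 e on C8 at the reactant end of the path and a charge of -0.12 e on C8 at the transition state. The forming bonds show a C8-C4 bond order of 0.20 and a C7-C9 bond order of 0.19. The bonds drawn double in the reactants show a C8-N2 bond order of 1.36 and a C4-C9 bond order of 1.69. C8-C4 has made 21% of its change in bond order, and C7-C9 has made 20% of its change in bond order. As to the position of the saddle point on the path, on average the two forming bonds stand at 20% of their change in bond order, and the blind forecast that the transition state would be early holds: the saddle point is early.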